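The ketene `CO[C:1](C)=[C:9]=O` carries a methoxy group and a methyl group on C1, while C9 bears the oxygen atom and no further group. The partner `C[C:3]1=[CH:2]C1` is a cyclopropene: C3 bears a methyl group, C2 bears one hydrogen, and a methylene carbon links these two alkene carbons. The product is `CO[C@@:1]1(C)[C:9](=O)[C@H:2]2C[C@@:3]12C`. As drawn, from left to right, this step is a [2+2] cycloaddition of a ketene with an alkene to a cyclobutanone. Two bonds form between the partners. The new bond C1-C3 joins the ketene carbon that bears the methoxy and methyl groups to the alkene carbon that bears the methyl group. The new bond C9-C2 joins the carbonyl carbon of the ketene to the alkene carbon that bears hydrogen. C1-C9 drops to a single bond, and C2-C3 drops to a single bond. C1, C9, C2 and C3 make up the four-membered ring of the product, with C9 as its ketone carbon. C2-C3 is shared with a three-membered ring completed by the methylene carbon. The geometries are those optimised in the gas phase, and a solvent model enters by single-point energies on them; barriers are told in electronic energy, at B3LYP-D3(BJ)/def2-SVP; as its zero a barrier has the separated molecules. From the gas phase to a conductor-like polarizable continuum model of acetonitrile this step's barrier goes from 8.9 kcal/mol to 6.7 kcal/mol: the change of medium shifts the barrier by -2.2 kcal/mol. Across the 72 steps counted in this class, the median of the shifts is -3.5 kcal/mol, and -5.8 kcal/mol to -1.8 kcal/mol is the span of eight in ten; this step belongs to those counted and lies within that span. As for a further step of this class, the class's rule gives that step's barrier in the conductor-like model of acetonitrile as the one in the gas phase less 3.5 kcal/mol, in most cases within 2.3 kcal/mol (so far does the span reach from its median); the margin is as wide as the shift scatters in the class and says nothing of a model's accuracy; at 2.3 kcal/mol the margin is over half of the median's 3.5 kcal/mol: the rule says which way the barrier shifts rather than how far. With this step's own numbers the rule reads 8.9 kcal/mol less 3.5 kcal/mol, or 5.4 kcal/mol; in the conductor-like model of acetonitrile the calculation finds 6.7 kcal/mol, a distance of 1.3 kcal/mol, inside the margin; with nothing taken off the gap would be 2.2 kcal/mol.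

How often such an estimate holds was counted on some computed cases of the class; for further cases it may hold less often.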